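How high is the barrier for `O=[S@@:1]1[CH2:8][C:4](c2ccc(Br)cc2)=[CH:6][CH2:7][O:3]1>>O=[S:1]=[O:3].Brc1ccc([C:4](=[CH2:8])[CH:6]=[CH2:7])cc1`, and how far does that number differ from one surrounding to another?

Six atoms form the ring in which the bonds change at the saddle point: S1, C8, C4, C6, C7 and O3. Trace them on the reactant, `O=[S@@:1]1[CH2:8][C:4](c2ccc(Br)cc2)=[CH:6][CH2:7][O:3]1`. S1 carries an oxygen outside the ring by a double bond and is joined to O3 on one side and to the methylene carbon C8 on the other. C8 is joined to C4, and C4 bears the para-bromophenyl group. C4 is doubly bonded to C6, C6 is joined to the methylene carbon C7, and C7 is joined to O3, so the ring closes there. The drawn ring therefore contains one sulfur, one oxygen and four carbons.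

Now read the right side of the arrow, where two molecules stand: `O=[S:1]=[O:3]` and `[CH2:7]=[CH:6][C:4](=[CH2:8])c1ccc(Br)cc1`. The small one contains S1, O3 and the outer oxygen. The other contains the four carbons C8, C4, C6 and C7 as an open chain, with the para-bromophenyl group still on C4 and with C8 and C7 as methylene ends.

To get there, two bonds must break: C8-S1 and C7-O3. Those are the two links between the sulfur part and the carbon part. The other ring bonds stay in place and change their order. C8-C4 rises to a double bond. C6-C7 rises to a double bond. C4-C6 drops to a single bond. O3-S1 rises to a double bond. So every bond of the ring changes in this one step, while none of the bonds of the para-bromophenyl group changes.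

What remains is the height of the saddle point between the two sides.

Energies are electronic, at B3LYP-D3(BJ)/def2-SVP; the barrier is counted from the minimum at the reactant end of the path; each number in a solvent rests on single points at the gas-phase geometries and is set against the gas phase; 0.5 kcal/mol or less counts as about the same. This step's numbers are for its exo transition state, which lies above the endo one. The calculation gives this step a barrier of 18.5 kcal/mol in the gas phase. In the conductor-like model acetonitrile raises the barrier by 0.2 kcal/mol and toluene raises it by 0.1 kcal/mol: both count as about the same as in the gas phase. In SMD acetonitrile raises the barrier by 0.4 kcal/mol and toluene raises it by 0.3 kcal/mol: both count as about the same as in the gas phase. For each solvent the two continuum models, the conductor-like one and SMD, give barriers within 0.5 kcal/mol of each other. Charges are IAO charges. The labelled atoms are the six ring atoms S1, C8, C4, C6, C7 and O3 of the drawn reactant, and at them C8-S1 breaks, C7-O3 breaks, C8-C4 rises to a double bond, C6-C7 rises to a double bond, O3-S1 rises to a double bond and C4-C6 drops to a single bond. At the transition state the labelled atoms bear 0.19 e more charge, signs aside, than at the reactant end of the path. Of every 100 steps computed alike whose labelled atoms bear over 0.10 e more charge, signs aside, at the transition state, acetonitrile in the conductor-like model lowers the barrier in 62, leaves it about the same in 21 and raises it in 17: this step is one of the 21 with about the same barrier; in SMD acetonitrile leaves this step's barrier about the same.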